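Read as drawn, `C(Oc1c(cc(c[c:3]1)N(Cc1ccccc1F)Cc1c(F)cccc1)C(=O)O)[CH:6]=[CH2:9]>>C(N(Cc1c(F)cccc1)c1c[c:3]2[C@H:6]([CH2:9])COc2c(C(=O)O)c1)c1c(cccc1)F` has its radical centre at C3, a carbon of the benzene ring. One neighbour of C3 is the ring carbon bearing the ether oxygen, and that oxygen is joined through a methylene carbon to C6. The ring carbon on the other side of the oxygen-bearing carbon holds the carboxylic acid group, while the amino group with its two fluorobenzyl substituents is separated from C3 by one ring carbon. C6 is the internal alkene carbon of the allyl group and C9 its terminal methylene carbon.

In kind, the step is a closure of a five-membered ring by an aryl radical on an allyl group.

One bond forms, C6-C3, and C9-C6 drops to a single bond. The drawn product places the unpaired electron on C9, outside the new ring. The drawing alone gives no length for either bond at the transition state. How far apart are C6 and C3 there, and how long is C9-C6?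

The transition state has C6-C3 at 2.33 Å in the transition state, with C9-C6 at 1.34 Å in the transition structure. Against that stands C9-C6 measuring 1.32 Å at the start of the path. On the other side of the step stand C9-C6 measuring 1.48 Å in the path's last minimum and C6-C3 measuring 1.52 Å at the product end of the path.

What remains open is the energy: how high does the barrier lie, and where does the step finish? For the energies, counting starts at the starting minimum, in gas-phase electronic energy. A neural network potential named OrbMol v2 produced the energies and coordinates. This step has a barrier of 2.3 kcal/mol. It comes with a -34.7 kcal/mol reaction energy, between the minima at either end. The path was followed from one initial conformer. The potential aims to copy ωB97M-V/def2-TZVPD.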